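Before trusting any picture of this reaction, take stock of what the drawings alone establish. One partner is `CC(=O)[C:1]#[N+:5][O-:9]`: C1 carries an acetyl group and is triply bonded to N5, which bears a formal positive charge and holds O9, formally negative. The other is `CC(C)/[CH:8]=[CH:7]/[N+](=O)[O-]`: a double bond C7-C8 with a nitro group on C7 and an isopropyl group on C8, the two groups trans across the alkene. The product is `CC(=O)[C:1]1=[N:5][O:9][C@H:8](C(C)C)[C@H:7]1[N+](=O)[O-]`, a ring of five atoms in which the nitro-bearing carbon is attached to the acetyl-bearing carbon and the isopropyl-bearing carbon to the oxygen.

Comparing the two sides gives the ledger of bonds. C1-C7 forms and O9-C8 forms. C1-N5 drops to a double bond, and C7-C8 drops to a single bond. At the transition state the reacting atoms form a ring of five atoms.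

That is all the drawings yield. What has to be known beyond them? Where do the atoms stand, and at what energy, near the start of the stretch in which the bonds change? Where in that stretch does the transition state lie? How high is it? Is there any stop between the two ends? And how do the two new bonds compare at the top?

Two conventions must be fixed, or the numbers mean nothing. On the measure of bonding, bond orders are Wiberg bond orders in the IAO basis. On the energies, what follows is electronic energy at B3LYP-D3(BJ)/def2-SVP in the gas phase wherever nothing else is named, with each barrier counted from the complex of the two partners.

Now the reactant end, with an eye on the two gaps that must close, one at carbon and one at oxygen. In the calculation, 4% into the stretch of the path in which the bonds change, the electronic energy at B3LYP-D3(BJ)/def2-SVP in the gas phase stands at 10.2 kcal/mol above the complex of the two partners; C1-C7 is 2.63 Å long (bond order 0.05), O9-C8 is 2.54 Å long (0.06).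

The next thing to ask is the location of the top. According to the computed path, the transition state lies at 39% of the stretch of the path in which the bonds change. A position on the path is one measure, and the state of the bonds is another: judged by how far the bond changes have come, the transition state is early. As for the two new bonds against each other, at the transition state, C1-C7 and O9-C8 are about equally far along.

How high is that top? The optimised saddle point corresponds to a 16.9 kcal/mol barrier in electronic energy above the complex of the two partners at B3LYP-D3(BJ)/def2-SVP in the gas phase. A sceptic asks for a second opinion on the same geometry, and the single-point energy yields a 19.3 kcal/mol barrier in electronic energy above the complex of the two partners at ωB97M-V/def2-TZVP//B3LYP-D3(BJ)/def2-SVP in the gas phase.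

Is anything hidden on the far side, a resting place between saddle point and ring? On that matter, the path has a single stage.

What remains is the product end, where the same two distances are the ones to inspect, along with the energy: 96% into the stretch of the path in which the bonds change, the electronic energy at B3LYP-D3(BJ)/def2-SVP in the gas phase stands at 19.8 kcal/mol below the complex of the two partners; C1-C7 is 1.59 Å long (bond order 0.94), O9-C8 is 1.64 Å long (0.81).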